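`C[N-:3][N+:9]#[C:5]C(F)(F)F.C[C:8](C)=[CH2:7]>>C[N:3]1[N:9]=[C:5](C(F)(F)F)[C:8](C)(C)[CH2:7]1`

`C[N-:3][N+:9]#[C:5]C(F)(F)F.CC(=O)[C:8](C)=[CH2:7]>>CC(=O)[C@@:8]1(C)[C:5](C(F)(F)F)=[N:9][N:3](C)[CH2:7]1`

The two reactions shown share their class: either one, taken from left to right as drawn, is a 1,3-dipolar cycloaddition of a nitrile imine to an alkene.

In the methyl member and the acetyl member alike, the left-hand side holds the same nitrile imine, `C[N-:3][N+:9]#[C:5]C(F)(F)F`, with a methyl group and a formal negative charge on N3, a formal positive charge on N9, a triple bond C5-N9 and a trifluoromethyl group on C5. The other molecule on that side is an alkene with the double bond C8-C7, in which C7 is a methylene end and C8 carries a methyl group and the group that varies. The right-hand side of each reaction is one neutral molecule with a ring of five atoms: N3, N9, C5, C8 and C7. Two bonds form, C5-C8 and N3-C7, and they close that ring. C8-C7 drops to a single bond, the triple bond C5-N9 is a double bond on the right-hand side, and both formal charges are gone. As drawn, no bond is gone entirely. The one group that is changed is the second substituent on C8: a methyl group in the methyl member, and in the acetyl member an acetyl group bonded to C8 through its carbonyl carbon. On the left-hand side it sits on the alkene carbon C8, an atom whose bonds change; on the right-hand side it sits on that same atom, now the ring carbon bonded to C5 and C7.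

Only the medium changes; the reaction energies stay electronic and at B3LYP-D3(BJ)/def2-SVP; structures are not part of the comparison: reactants and products are the gas-phase ones in both media; right-hand side less left-hand side, taken between the separate, relaxed molecules of the two sides: that is either member's reaction energy; lower means further towards the negative; at 1.0 kcal/mol or less apart, two reaction energies are too close to call.

In the gas phase, -69.1 kcal/mol is computed as the reaction energy of the methyl member, -67.3 kcal/mol as that of the acetyl member; the two differ by 1.8 kcal/mol, with the methyl member the lower.

For the reaction energy in a conductor-like polarizable continuum model of acetonitrile the calculation returns -68.7 kcal/mol for the methyl member and -65.8 kcal/mol for the acetyl member, so that the methyl member lies 2.9 kcal/mol lower.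

On paper, the acetyl member's reaction forwards and the methyl member's backwards add up to an exchange, whose energy is the acetyl member's reaction energy less the methyl member's.

From the gas phase to the conductor-like model of acetonitrile, +0.4 kcal/mol is the shift of the methyl member's reaction energy and +1.5 kcal/mol that of the acetyl member's; with its sign, the difference is +1.8 kcal/mol before and +2.9 kcal/mol after the change, 1.1 kcal/mol apart.

For 149 pairs from 178 reactions of the class, this change of medium shifts a reaction energy by 1.1 kcal/mol and the difference within a pair by 0.8 kcal/mol, median sizes; in eight pairs out of ten the difference changes by at most 1.2 kcal/mol; 101 pairs can be ranked in the gas phase, and in the conductor-like model of acetonitrile the ranking is unchanged in 87, reversed in none and lost, as too close, in 14; that count includes this pair.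

For a pair of the class that was not counted, the difference in the gas phase is kept as the estimate in the conductor-like model of acetonitrile, with 1.2 kcal/mol either way covering eight cases out of ten; of the 101 ranked pairs the ranking survives in 87; the 0.8 kcal/mol of a difference compares with 1.1 kcal/mol for a reaction energy on its own: larger, though not double; what is measured is the change of medium, not the error of the continuum model.

This pair: a change of 1.1 kcal/mol in the difference, within the 1.2 kcal/mol that covers eight pairs in ten; the methyl member stays the lower member, in the gas phase and in the conductor-like model of acetonitrile.

How often such an estimate holds was counted on some computed cases of the class; for further cases it may hold less often.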